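`C=[C:8](C)[O:9][N:5]=[CH2:4]`

Notes to self on the oxygen-to-nitrogen shift. Bonds that change as drawn: C8-N5 forms and C8-O9 breaks. That is the whole list of bonds made and lost as the structures are drawn.

The labelled reaction is `C=[C:8](C)[O:9][N:5]=[CH2:4]>>C=[C:8](C)[N+:5]([O-:9])=[CH2:4]`. In the reactant `[CH2:4]=[N:5][O:9][C:8](=C)C` the carbon C8 carries a methyl group and a terminal methylene, and it hangs on O9. O9 is bonded to N5, and N5 is double-bonded to the methylene carbon C4. In the product `C=[C:8](C)[N+:5](=[CH2:4])[O-:9]` the same carbon C8 sits on N5. The oxygen-nitrogen link stays in place throughout, so O9 ends up bonded to nitrogen alone. As drawn, O9 then bears the negative formal charge and N5 the positive one. C4 is drawn double-bonded to N5 on both sides of the arrow. So the propenyl group simply moves from one atom to its direct neighbour.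

Geometries: the saddle point and the minima on both sides were optimised at B3LYP-D3(BJ)/def2-SVP in the gas phase. Every other level named below is a single point on those structures.

Questions I want answered when I come back to this. How high is the barrier for moving C8 across to the neighbouring atom? What does each of the other levels give for that barrier? What does each give for the reaction energy?

Convention for these notes: unless something else is named, an energy here is an electronic energy at B3LYP-D3(BJ)/def2-SVP in the gas phase, and a barrier is counted from the minimum at the reactant end of the path.

Barriers, taking the geometry's own level, then the same without the dispersion term, then the other functional with its own basis set: with the saddle point and the minima on both sides kept as optimised at B3LYP-D3(BJ)/def2-SVP, the barrier in electronic energy above the minimum at the reactant end of the path in the gas phase comes to 60.1 kcal/mol at B3LYP-D3(BJ)/def2-SVP, 60.3 kcal/mol at B3LYP/def2-SVP and 61.7 kcal/mol at M06-2X/def2-TZVP.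

Reaction energies in that order of levels. For the optimisation level the calculation gives a reaction energy of 6.2 kcal/mol in electronic energy between the minima at the two ends of the path at B3LYP-D3(BJ)/def2-SVP in the gas phase. Next in the list comes a reaction energy of 7.4 kcal/mol in electronic energy between the minima at the two ends of the path at B3LYP/def2-SVP//B3LYP-D3(BJ)/def2-SVP in the gas phase. The third entry is a reaction energy of 8.5 kcal/mol in electronic energy between the minima at the two ends of the path at M06-2X/def2-TZVP//B3LYP-D3(BJ)/def2-SVP in the gas phase.

Now the shifts in the barrier. Set against B3LYP-D3(BJ)/def2-SVP, B3LYP/def2-SVP//B3LYP-D3(BJ)/def2-SVP moves the barrier, counted from the minimum at the reactant end of the path, by 0.1 kcal/mol, which counts as about the same, both in electronic energy in the gas phase. Set against B3LYP-D3(BJ)/def2-SVP, M06-2X/def2-TZVP//B3LYP-D3(BJ)/def2-SVP raises the barrier, counted from the minimum at the reactant end of the path, by 1.5 kcal/mol, both in electronic energy in the gas phase.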